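Notes to self, acetyl shift on an amidine. Start with the drawing: `CC[N:9](/[CH:5]=[N:1]/c1ccc(F)cc1)[C:7](C)=O>>CC/[N:9]=[CH:5]/[N:1](c1ccc(F)cc1)[C:7](C)=O`. On the left, N9 carries the ethyl group and the acetyl group, joined through its carbonyl carbon C7. N1 carries the para-fluorophenyl ring. C5, with its one hydrogen, links the two nitrogens. On the right, the acetyl group sits on N1 beside the ring, and N9 keeps only the ethyl group and its link to C5. So C7-N1 forms and C7-N9 breaks, while N9-C5 rises to a double bond and C5-N1 drops to a single bond.

The step drawn here, read from left to right, is a 1,3-shift of an acyl group between the two nitrogens of an amidine.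

First, the forecast from the structures alone. The forecaster pictured C7 bridging N1 and N9 in a cyclic arrangement. It reasoned that the acetyl group would have to twist out of conjugation with N9 before N1 could attack. That twist should be costly, and the cyclic arrangement should add a cost of its own. For the two ends, the forecaster reasoned that acetyl and aryl on one nitrogen would compete for its lone pair. The ring should twist as well, and the amide conjugation of the product should be weaker. The reactant was expected to keep its conjugated aryl imine. The forecaster concluded that the product would lie above the reactant.

Now the height of the climb. Here the level is ωB97M-V/def2-TZVP//B3LYP-D3(BJ)/def2-SVP in the gas phase, energies are told in electronic energy and a barrier is measured from the reactant at its lowest located minimum, save where something else is named. The saddle point comes out with a barrier of 40.9 kcal/mol at ωB97M-V/def2-TZVP//B3LYP-D3(BJ)/def2-SVP in the gas phase, in electronic energy, above the reactant at its lowest located minimum. The blind forecast of 34.0 kcal/mol for the barrier in electronic energy above the reactant at its lowest located minimum at ωB97M-V/def2-TZVP//B3LYP-D3(BJ)/def2-SVP in the gas phase lies 6.9 kcal/mol under the calculated value.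

Next, the level of theory. Keeping the structures of the saddle point and of the minima on both sides as B3LYP-D3(BJ)/def2-SVP gave them, the barrier in electronic energy above the reactant at its lowest located minimum in the gas phase is 39.4 kcal/mol at B3LYP-D3(BJ)/def2-SVP, 39.9 kcal/mol at B3LYP-D3(BJ)/6-31G(d), 43.2 kcal/mol at M06-2X/6-31G(d) and 40.9 kcal/mol at ωB97M-V/def2-TZVP. Going from B3LYP-D3(BJ)/def2-SVP to B3LYP-D3(BJ)/6-31G(d)//B3LYP-D3(BJ)/def2-SVP, in electronic energy in the gas phase, moves the barrier, counted from the reactant at its lowest located minimum, by 0.5 kcal/mol: the two values count as about the same. Then, going from B3LYP-D3(BJ)/def2-SVP to M06-2X/6-31G(d)//B3LYP-D3(BJ)/def2-SVP, in electronic energy in the gas phase, raises the barrier, counted from the reactant at its lowest located minimum, by 3.8 kcal/mol.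

Last, where the step leads. The path ends with a 4.9 kcal/mol reaction energy at ωB97M-V/def2-TZVP//B3LYP-D3(BJ)/def2-SVP in the gas phase, in electronic energy, between the minima at the two ends of the path. The geometry's own level has a 6.2 kcal/mol reaction energy at B3LYP-D3(BJ)/def2-SVP in the gas phase, in electronic energy, between the minima at the two ends of the path. The two species stand at a 4.2 kcal/mol reaction energy at ωB97M-V/def2-TZVP//B3LYP-D3(BJ)/def2-SVP in the gas phase, in electronic energy, between the reactant and the product, each at its lowest located minimum. The blind forecast of 2.0 kcal/mol for the reaction energy in electronic energy between the reactant and the product, each at its lowest located minimum at ωB97M-V/def2-TZVP//B3LYP-D3(BJ)/def2-SVP in the gas phase lies 2.2 kcal/mol under the calculated value.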